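In `C/[N:9]=[CH:8]/[CH:6]=[CH:3]\[O:2][C:7](=O)C1CCCC1>>C[N:9](/[CH:8]=[CH:6]\[CH:3]=[O:2])[C:7](=O)C1CCCC1`, the bond to be made is N9-C7 and the bond to be broken is O2-C7.

As drawn, from left to right, this step is a 1,5-shift of an acyl group from oxygen to nitrogen.

What is the reactant? `C/[N:9]=[CH:8]/[CH:6]=[CH:3]\[O:2][C:7](=O)C1CCCC1` contains an open chain of five atoms, N9, C8, C6, C3 and O2, with a substituent at each end. A methyl group sits on N9, and a double bond joins N9 to C8, giving an imine. C8 carries one hydrogen and is joined to C6 by a single bond. C6 and C3 each carry one hydrogen and share a double bond, across which C8 and O2 stand cis. O2 is joined by single bonds to C3 and to C7, giving an enol ester.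

What sits on C7? This carbonyl carbon bears a double-bonded oxygen, which carries no label and appears in none of the bond changes. It also bears a cyclopentane ring, a ring of five carbons, attached through one ring carbon. C7 keeps both substituents on each side of the reaction arrow. Neither structure carries a formal charge.

What happens along the chain? Four bonds change their order. N9-C8 drops to a single bond. C8-C6 rises to a double bond. C6-C3 drops to a single bond. C3-O2 rises to a double bond. The hydrogens on C8, C6 and C3 stay on their carbons, and the methyl group stays on N9.

What is new in the product? `C[N:9](/[CH:8]=[CH:6]\[CH:3]=[O:2])[C:7](=O)C1CCCC1` is an amide through the new N9-C7 bond, with N9 now bearing the methyl group, C8 and C7. Its new double bonds are C8-C6, across which N9 and C3 stand cis, and C3-O2, which gives an aldehyde at C3.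

B3LYP-D3(BJ)/def2-SVP for energies, geometries and harmonic frequencies alike, an ideal gas at 298.15 K and 1 atm; in this class one molecule passes through the saddle point, and barriers count from the reactant at its lowest located minimum. From electronic to Gibbs free energy a barrier adds three changes: zero-point energy, thermal enthalpy, and entropy times minus the temperature. In electronic energy 11.8 kcal/mol, in free energy 14.4 kcal/mol: this reaction's correction comes to +2.6 kcal/mol. By itself the entropy term is +3.6 kcal/mol: on one molecule's way to the saddle point, translation and nearly all rotation stay as they were. 96 reactions of the class are counted: their median correction is +2.0 kcal/mol, and four of five run from +1.2 kcal/mol to +2.5 kcal/mol; here it lies over that range. A margin of 0.8 kcal/mol around the electronic barrier plus 2.0 kcal/mol took in at least four in five of these reactions: keep it for a further reaction. Here: 11.8 kcal/mol plus 2.0 kcal/mol makes 13.8 kcal/mol, against 14.4 kcal/mol computed: 0.6 kcal/mol apart, inside the margin; the margin is the longer of that range's two sides from the median, so a reaction beyond the end nearer the median can still lie inside it.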